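`[CH:1](c1ccccc1)([CH:8]1[CH2:6][CH2:7][N:3](/[CH:4]=[N:9]/CC=C)[CH2:2][CH2:5]1)c1ccccc1`

The rings here are a piperidine and a pair of phenyls, and they are joined through one carbon: both phenyl rings sit on C1, and C1 hangs on C8, across the piperidine from the ring nitrogen N3. N3 carries C4, C4 is double-bonded to N9, and N9 carries an allyl tail.

`[CH:1](c1ccccc1)([CH:8]1[CH2:6][CH2:7][N:3](/[CH:4]=[N:9]/CC=C)[CH2:2][CH2:5]1)c1ccccc1`

No bond forms or breaks: this is a piperidine ring moving out of its chair. The moving atoms are C2-C5-C8-C6-C7-N3, the whole piperidine ring, with both phenyl rings and the allyl tail outside it. OrbMol v2 (a neural network potential) yielded the energies and geometries.

Blind, the forecaster looked first at N3. It read that nitrogen as part of a formamidine-like unit, with its lone pair spread into C4-N9, and judged it almost flat, which took some torsional cost out of the ring there. On that reasoning it put both the barrier and the twist-boat a little under those of cyclohexane. It placed the main torsional price along C2-C5 and C6-C7 and around C8, where carbon-carbon bonds eclipse on the way up, and it saw the amidine unit staying conjugated with only a little twisting about N3-C4. The allyl tail on N9 it dismissed as a spectator, far from the action. The diphenylmethyl group on C8, it reasoned, could find a pseudo-equatorial seat in the twist-boat and turn its phenyl rings to adapt, adding only a trifle to the energy. Its final call was a barrier and a twist-boat energy near the cyclohexane values, pulled down a little by the nitrogen and pushed up a little by the substituent.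

Now the calculation, starting with the shape. In the chair, C1 on C8 is equatorial. The two minima are a chair and a twist-boat. The zero is the first minimum, in gas-phase electronic energy, unless noted. The ring passes through a saddle point 7.2 kcal/mol above the start in electronic energy, with a free energy barrier of 6.9 kcal/mol at 298 K (low modes after Grimme). The path was followed from a single starting conformer. On the barrier in electronic energy the forecaster offered 9.8 kcal/mol, which is 2.6 kcal/mol too high. The second minimum sits 5.1 kcal/mol above the first in electronic energy. In free energy at 298 K the end lies at 4.7 kcal/mol against the start. The forecast of 5.0 kcal/mol for the end minus the start in electronic energy came out 0.1 kcal/mol too low.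

Now the geometry along the path. The total pucker of the ring is 0.57 Å in the chair, 0.63 Å at the top of the barrier and 0.77 Å in the twist-boat. The potential imitates ωB97M-V with def2-TZVPD. Back at N3, the picture runs like this. The angle sum at N3 reads 360° at the top of the barrier, against about 355° in the chair and about 360° in the twist-boat. The twist about C4-N3 (zero when flat) is about 5° at the top of the barrier. Other ways out of this chair, and the other chair, were not computed.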